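As drawn, `C[C:8]1(C)[C:9](=O)[O:7][C@H:4]1c1ccc([N+](=O)[O-])cc1` holds a ring of four atoms. In this ring C4 bears a hydrogen and the 4-nitrophenyl group and is bonded to O7; its neighbour C8 bears two methyl groups and is bonded to the carbonyl carbon C9. The second member, `C[C:8]1(C)[C:9](=O)[O:7][C@@H:4]1c1ccoc1`, has a 3-furyl group on C4 and is the same elsewhere. For the 4-nitrophenyl member the reaction is written `C[C:8]1(C)[C:9](=O)[O:7][C@H:4]1c1ccc([N+](=O)[O-])cc1>>C[C:8](C)=[CH:4]c1ccc([N+](=O)[O-])cc1.O=[C:9]=[O:7]`. C8-C9 breaks, C4-O7 breaks, C8-C4 rises to a double bond and O7-C9 rises to a double bond, which leaves an alkene and carbon dioxide. The group that varies stands on C4, an atom that loses a bond.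

The forecaster reasoned that C4-O7 would be the more advanced of the two breaking bonds. It reasoned that C4 would take on positive character. A group on C4 that donates electron density should lower the barrier, and one that withdraws density should raise it. The forecaster thought the 3-furyl ring would feed density into C4 through its oxygen, while it thought the nitro group would deplete density there. The forecaster reasoned that nothing would screen such charge effects. The forecaster expected the 3-furyl member to have the lower barrier, and it guessed the gap between the two barriers.

Unless something else is named, an energy here is an electronic energy at ωB97M-V/def2-TZVP on geometries from B3LYP-D3(BJ)/def2-SVP in the gas phase, and a barrier is counted from the reactant at its lowest located minimum. The blind forecast that the 3-furyl member would have the lower barrier holds: the barrier in electronic energy above the reactant at its lowest located minimum at ωB97M-V/def2-TZVP//B3LYP-D3(BJ)/def2-SVP in the gas phase for the 3-furyl member, 39.4 kcal/mol, is lower than that for the 4-nitrophenyl member, 45.7 kcal/mol. On the size of the gap, the blind forecast of 3.0 kcal/mol for the gap by which the 3-furyl member would lie below the other, both barriers taken in electronic energy above the reactant at its lowest located minimum at ωB97M-V/def2-TZVP//B3LYP-D3(BJ)/def2-SVP in the gas phase, came out 3.3 kcal/mol too small. In the calculation, the barrier in electronic energy above the reactant at its lowest located minimum at ωB97M-V/def2-TZVP//B3LYP-D3(BJ)/def2-SVP in the gas phase of the 4-nitrophenyl member lies 6.3 kcal/mol above that of the 3-furyl member.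

Now the two transition states. The bond on the varied carbon is C4-O7. C4-O7 at the transition state of the 4-nitrophenyl member, 2.19 Å, is shorter than that bond at the transition state of the 3-furyl member, 2.24 Å. C8-C9 is the other breaking bond. C8-C9 at the transition state of the 4-nitrophenyl member, 1.76 Å, is longer than that bond at the transition state of the 3-furyl member, 1.72 Å.

For how far these bonds have come, the bond orders are of Wiberg's kind, in the IAO basis, at B3LYP-D3(BJ)/def2-SVP. At the transition state of the 4-nitrophenyl member, C4-O7 is further along than C8-C9, and at the transition state of the 3-furyl member, C8-C9 is less advanced than C4-O7. Over the pair of breaking bonds, the mean share of their change in bond order that the two breaking bonds have made at the transition state of the 3-furyl member, 57%, and that at the transition state of the 4-nitrophenyl member, 58%, are about the same. On how evenly the bonds change, the synchronicity at the transition state of the 4-nitrophenyl member, 0.63, is larger than that at the transition state of the 3-furyl member, 0.56. Along the path, the transition state is central in both members.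

The step ends at carbon dioxide and the alkene, `CC(C)=Cc1ccc([N+](=O)[O-])cc1` in the one member and `CC(C)=Cc1ccoc1` in the other. The reaction energy in electronic energy between the separate, relaxed molecules of the two sides at ωB97M-V/def2-TZVP//B3LYP-D3(BJ)/def2-SVP in the gas phase for the 3-furyl member, -9.3 kcal/mol, and that for the 4-nitrophenyl member, -9.8 kcal/mol, are about the same. The level of the geometries has its own pair of barriers: the barrier in electronic energy above the reactant at its lowest located minimum at B3LYP-D3(BJ)/def2-SVP in the gas phase for the 4-nitrophenyl member, 39.2 kcal/mol, is higher than that for the 3-furyl member, 32.6 kcal/mol.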